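`C/[N:9]=[C:2](\C)[O:8][c:3]1ccc(C=O)cc1`

C3 is the ring carbon of a benzene ring that bears O8, and a formyl group stands para to it; O8 joins the ring to C2, which carries a methyl group and a double bond to N9, and N9 bears a methyl group of its own: `C/[N:9]=[C:2](\C)[O:8][c:3]1ccc(C=O)cc1>>C[N:9]([C:2](C)=[O:8])[c:3]1ccc(C=O)cc1`. The step drawn here, read from left to right, is a Chapman rearrangement.

The molecule on the left is an aryl imidate. O8 has two neighbours in it, C3 and C2, and N9 has two, C2 and its methyl carbon. The molecule on the right is an amide, with an acetyl group, a methyl group and the formyl-bearing aryl ring all on N9, which now has three neighbours. O8 is a carbonyl oxygen there, with C2 as its one neighbour. Both sides hold the same atoms and neither has a formal charge: one molecule rearranges, and no partner comes in or goes out. On the product side the new bond is C3-N9, which forms between the ring carbon and the nitrogen. C3-O8 breaks. As drawn, O8-C2 rises to a double bond and C2-N9 drops to a single bond.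

The comparison is of electronic energies in the gas phase; one set of geometries, optimised at B3LYP-D3(BJ)/def2-SVP, serves both levels; a reaction energy is the difference between the reactant and the product, each at its lowest located minimum. The reaction energy of this step is -17.6 kcal/mol at B3LYP/def2-SVP, -20.0 kcal/mol at B3LYP-D3(BJ)/def2-SVP: a shift of -2.4 kcal/mol. For this class (151 counted steps), the shift has its median at -2.4 kcal/mol; -3.4 kcal/mol to -1.7 kcal/mol holds eight of ten; among those counted, this step lies inside that span. On a further step of the class, the estimate of the reaction energy at B3LYP-D3(BJ)/def2-SVP is the value at B3LYP/def2-SVP less 2.4 kcal/mol, with a margin of 1.0 kcal/mol, as far as that span reaches from the median; it is the shift's spread that the margin measures: how near either level comes to the true value is another matter. Worked on this step, -17.6 kcal/mol less 2.4 kcal/mol makes -20.0 kcal/mol: the value at B3LYP-D3(BJ)/def2-SVP, to the tenth.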